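Let us put the step on the board: `O=C1OCCc2c1cccc2/[CH:1]=[N:6]/c1ccc(F)cc1.O=[C:2]([C@@H]1CCC[N:5]1[C:8]1=[CH:3]CCCC1)[OH:7]>>O=C1OCCc2c1cccc2[C@H:1]([NH:6]c1ccc(F)cc1)[C@H:3]1CCCC/[C:8]1=[N+:5]1\CCC[C@H]1[C:2](=O)[O-:7]`. In the substrate, C1 carries a hydrogen and an aryl ring, the ring that is fused to the lactone, and C1 is double-bonded to N6, which bears the fluorophenyl ring. In the cyclohexanone proline enamine, N5 belongs to the proline ring and is bonded to C8, and C8 is double-bonded to C3 of the six-membered carbocycle. The carboxylic acid group on that proline ring holds C2, O7 and the acidic hydrogen H7.

Now we compare the two sides. C1-C3 forms, N6-H7 forms, and H7-O7 breaks. C1-N6 drops to a single bond, C8-C3 drops to a single bond, and N5-C8 rises to a double bond. The product carries a positive formal charge on N5 and a negative one on O7.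

Read left to right, the step is an addition of a proline enamine to an imine.

Which number do we write down as the barrier of this step? Which kind of energy do we quote, and from which zero do we count?

Our convention comes first: barriers are measured from the separated molecules and given as gas-phase electronic energy, where nothing else is named. Geometries and energies were computed with OrbMol v2, a neural network potential. For the saddle point of this step, the calculation gives a barrier of 4.0 kcal/mol, in electronic energy, above the separated molecules. Only one starting conformer was followed.

Next we leave bare electronic energy and turn to free energy, with the low modes treated after Grimme. In that treatment each vibration's entropy lies between that of a harmonic oscillator and that of a free rotor, the softer the vibration the closer to the rotor, while zero-point energy and enthalpy stay harmonic. The barrier, counted from the separated molecules, rises by 17.4 kcal/mol when free energy (298 K, 1 atm, low modes after Grimme) takes the place of electronic energy. Most of that rise is the price of joining two freely moving molecules into one. The same saddle point now stands at a barrier of 21.4 kcal/mol, in free energy, above the separated molecules.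

And the zero? Two partners offer us two of them. The calculation also holds a barrier of 19.1 kcal/mol, in electronic energy, above the complex of the two partners. Counted from the complex of the two partners the barrier in electronic energy is 15.1 kcal/mol higher than counted from the separated molecules. In free energy, the counterpart is a barrier of 21.1 kcal/mol, in free energy, above the complex of the two partners.

Last, we turn to the product. The step has a 4.0 kcal/mol reaction energy, in electronic energy, between the minima at the two ends of the path (a count from the complex of the reactants, not from the separated molecules). The potential was fitted to reproduce ωB97M-V/def2-TZVPD. A fit to DFT on like steps lowered the energy of the saddle point by three tenths of a kcal/mol.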